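`N[C:7](N)=[NH:5].C[CH:8](C)[CH3:2]`

Notes to self, bookkeeping of bonds. C7-H2 forms and N5-H8 forms; H2-C2 breaks and H8-C8 breaks. Alongside that, C8-C2 rises to a double bond and C7-N5 drops to a single bond. The whole thing written out is `N[C:7](N)=[NH:5].C[CH:8](C)[CH3:2]>>C[C:8](C)=[CH2:2].N[CH:7](N)[NH2:5]`.

Who is who: `C[CH:8](C)[CH3:2]` is the alkane that gives up two hydrogens from neighbouring carbons, H8 from the central carbon C8 and H2 from the methyl carbon C2. `[NH:5]=[C:7](N)N` takes both of them across its imine bond, H2 onto carbon C7 and H8 onto nitrogen N5. What is left is the alkene `[CH2:2]=[C:8](C)C` and the triamine `N[CH:7](N)[NH2:5]`. At the saddle point the reacting atoms form a ring of six atoms: C8, H8, N5, C7, H2, C2 and back to C8.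

Geometry housekeeping: the saddle point and the minima on both sides were optimised at B3LYP-D3(BJ)/def2-SVP in the gas phase. All other levels below are single points on those structures, nothing reoptimised.

Questions I want answered for later. How high is the barrier at the geometry's own level? What does each of the other levels give for the same saddle point? What is the reaction energy at each of them? How much of the barrier at the geometry's own level belongs to the dispersion term?

Convention, so I do not trip over it again: unless something else is named, an energy here is an electronic energy at B3LYP-D3(BJ)/def2-SVP in the gas phase, and a barrier is counted from the separated molecules.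

Barriers to begin with: keeping the structures of the saddle point and of the minima on both sides as B3LYP-D3(BJ)/def2-SVP gave them, the barrier in electronic energy above the separated molecules in the gas phase is 58.6 kcal/mol at B3LYP-D3(BJ)/def2-SVP, 64.6 kcal/mol at B3LYP/def2-SVP, 68.4 kcal/mol at M06-2X/def2-TZVP and 69.4 kcal/mol at ωB97M-V/def2-TZVP.

Now the reaction energies, in that order of levels. The geometry's own level comes out with a 23.6 kcal/mol reaction energy in electronic energy between the separate, relaxed molecules of the two sides at B3LYP-D3(BJ)/def2-SVP in the gas phase. Leaving the dispersion term out, the calculation has a 23.5 kcal/mol reaction energy in electronic energy between the separate, relaxed molecules of the two sides at B3LYP/def2-SVP//B3LYP-D3(BJ)/def2-SVP in the gas phase. Next in line is a 21.0 kcal/mol reaction energy in electronic energy between the separate, relaxed molecules of the two sides at M06-2X/def2-TZVP//B3LYP-D3(BJ)/def2-SVP in the gas phase. The remaining entry is a 21.3 kcal/mol reaction energy in electronic energy between the separate, relaxed molecules of the two sides at ωB97M-V/def2-TZVP//B3LYP-D3(BJ)/def2-SVP in the gas phase.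

Then the shifts against the geometry's own level. On the dispersion question, at B3LYP-D3(BJ)/def2-SVP, in electronic energy, the D3(BJ) dispersion term lowers the barrier, counted from the separated molecules, by 6.0 kcal/mol. For the next level on my list, going from B3LYP-D3(BJ)/def2-SVP to M06-2X/def2-TZVP//B3LYP-D3(BJ)/def2-SVP, in electronic energy in the gas phase, raises the barrier, counted from the separated molecules, by 9.8 kcal/mol. And for the remaining one, going from B3LYP-D3(BJ)/def2-SVP to ωB97M-V/def2-TZVP//B3LYP-D3(BJ)/def2-SVP, in electronic energy in the gas phase, raises the barrier, counted from the separated molecules, by 10.9 kcal/mol.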